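We stand at the reactant end of the path, with both partners on the board and every bond as drawn. The reaction we want to follow is `CC[C:3]#[N+:6][CH2-:1].COC(=O)C[C:7](C)=[CH2:5]>>CC[C:3]1=[N:6][CH2:1][C@:7](C)(CC(=O)OC)[CH2:5]1`. As drawn, from left to right, this step is a 1,3-dipolar cycloaddition of a nitrile ylide to an alkene.

Let us read the left side atom by atom. In `CC[C:3]#[N+:6][CH2-:1]`, C3 carries the ethyl group and is joined to N6 by a triple bond as drawn. N6 bears the formal positive charge. Its other neighbour is C1, a methylene end with the formal negative charge. The atoms C3, N6 and C1 make a chain, and its two ends, C3 and C1, are the atoms that receive new bonds. In `COC(=O)C[C:7](C)=[CH2:5]`, C5 is a methylene end, joined by a double bond to C7. C7 carries a methyl group and a methylene that leads on to the ester group.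

Now the right side. The product `CC[C:3]1=[N:6][CH2:1][C@:7](C)(CC(=O)OC)[CH2:5]1` holds a ring of five atoms. Traced by labels, it runs C3, N6, C1, C7, C5 and back to C3. Two bonds form: C3-C5 closes one side of the ring and C1-C7 closes the other. C5-C7 drops to a single bond. C3 and N6 are joined by a double bond as drawn, the formal charges are gone, and C7 has four carbon neighbours.

To follow the new bonds we need two conventions. Bond orders are Wiberg bond orders in the IAO basis. The setting, unless another is named: electronic energy, B3LYP-D3(BJ)/def2-SVP, the gas phase, with a barrier measured from the complex of the two partners.

We put one finger on C3 and C5 and another on C1 and C7, and move along the path. At 26% of the stretch of the path in which the bonds change, the electronic energy at B3LYP-D3(BJ)/def2-SVP in the gas phase is 9.0 kcal/mol above the complex of the two partners, with C3-C5 at 2.55 Å (bond order 0.13), C1-C7 at 2.74 Å (0.11).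

Where does the transition state lie? The transition state lies at 40% of the stretch of the path in which the bonds change.

How high is the barrier? In the calculation we find a 10.2 kcal/mol barrier at B3LYP-D3(BJ)/def2-SVP in the gas phase, in electronic energy, above the complex of the two partners. Beside it stands a 12.1 kcal/mol barrier at ωB97M-V/def2-TZVP//B3LYP-D3(BJ)/def2-SVP in the gas phase, in electronic energy, above the complex of the two partners.

How far have the bond changes come at that saddle point? Judged by how far the bond changes have come at the transition state, 23% on average (under 40% early, over 60% late), the transition state is early; the per cent of the stretch says where it lies on the way, which is another measure. Along the path the bonds change in one stage.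

We look again at C3 and C5, and at C1 and C7. At 49% of the stretch of the path in which the bonds change, the electronic energy at B3LYP-D3(BJ)/def2-SVP in the gas phase is 9.1 kcal/mol above the complex of the two partners, with C3-C5 at 2.32 Å (bond order 0.36), C1-C7 at 2.40 Å (0.33). From the point at 49% of that stretch the energy has 75.1 kcal/mol yet to fall to the minimum at the product end of the path. For the whole step the calculation gives a -66.0 kcal/mol reaction energy at B3LYP-D3(BJ)/def2-SVP in the gas phase, in electronic energy, between the minima at the two ends of the path. With the geometries unchanged, a better level, ωB97M-V/def2-TZVP, gives this step a reaction energy of -73.7 kcal/mol.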